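Let us begin with the drawing: `COCc1ccc(-[c:9]2[n:3][s:8][c:2](=O)[o:7]2)o1>>COCc1ccc([C:9]#[N+:3][S-:8])o1.O=[C:2]=[O:7]`. The reactant holds a five-membered ring. That ring runs through C9, N3, S8, C2 and O7, and C2 also bears an exocyclic oxygen. C9 carries a furan ring, and the furan in turn carries a methoxymethyl group. Two bonds break, C9-O7 and S8-C2. On the right, C9 and N3 are drawn with a triple bond, N3 has a formal positive charge and S8 a formal negative one. C2 and O7 leave with the exocyclic oxygen as carbon dioxide. The step drawn here, read from left to right, is a loss of carbon dioxide from a 1,3,4-oxathiazol-2-one to a nitrile sulfide.

The forecaster reasoned that the barrier would depend on how far the ring must stretch its two breaking bonds before the products begin to pay back. The forecaster expected such a release of carbon dioxide to need heating. The forecaster argued that the furan on C9 should delocalize positive character on the carbon-nitrogen unit and lower the barrier slightly. The forecaster thought that the stability of carbon dioxide and the high energy of the nitrile sulfide should nearly cancel. The forecaster concluded that the step should end uphill in electronic energy.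

How high is the climb? We settle the terms on the board: unless something else is named, an energy here is an electronic energy at ωB97M-V/def2-TZVP on geometries from B3LYP-D3(BJ)/def2-SVP in the gas phase, and a barrier is counted from the reactant at its lowest located minimum. The calculation arrives at a barrier in electronic energy above the reactant at its lowest located minimum at ωB97M-V/def2-TZVP//B3LYP-D3(BJ)/def2-SVP in the gas phase that comes to 42.6 kcal/mol. The blind forecast of 32.0 kcal/mol for the barrier in electronic energy above the reactant at its lowest located minimum at ωB97M-V/def2-TZVP//B3LYP-D3(BJ)/def2-SVP in the gas phase lies 10.6 kcal/mol under the calculated value.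

Where else can we start the count? The path has a minimum of its own at the reactant end, and from there we write down a barrier in electronic energy above the minimum at the reactant end of the path at ωB97M-V/def2-TZVP//B3LYP-D3(BJ)/def2-SVP in the gas phase that comes to 42.6 kcal/mol.

Now we put the levels side by side on the board. Here the barrier in electronic energy above the reactant at its lowest located minimum in the gas phase, always with the saddle point and the minima on both sides as optimised at B3LYP-D3(BJ)/def2-SVP, comes to 34.9 kcal/mol at B3LYP-D3(BJ)/def2-SVP, 39.6 kcal/mol at M06-2X/6-311+G(d,p), 41.9 kcal/mol at M06-2X/def2-TZVP, 41.9 kcal/mol at PBE0-D3(BJ)/def2-TZVP and 42.6 kcal/mol at ωB97M-V/def2-TZVP. We take the shifts one by one, and in electronic energy in the gas phase, the change from B3LYP-D3(BJ)/def2-SVP to M06-2X/6-311+G(d,p)//B3LYP-D3(BJ)/def2-SVP raises the barrier, counted from the reactant at its lowest located minimum, by 4.7 kcal/mol. Next, in electronic energy in the gas phase, the change from B3LYP-D3(BJ)/def2-SVP to M06-2X/def2-TZVP//B3LYP-D3(BJ)/def2-SVP raises the barrier, counted from the reactant at its lowest located minimum, by 7.0 kcal/mol. Then, in electronic energy in the gas phase, the change from B3LYP-D3(BJ)/def2-SVP to PBE0-D3(BJ)/def2-TZVP//B3LYP-D3(BJ)/def2-SVP raises the barrier, counted from the reactant at its lowest located minimum, by 7.0 kcal/mol.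

Solvent enters last, and going from the gas phase to a conductor-like polarizable continuum model of acetonitrile at B3LYP-D3(BJ)/def2-SVP, in electronic energy, moves the barrier, counted from the reactant at its lowest located minimum, by 0.9 kcal/mol, which counts as about the same. With a second model of that medium, going from the gas phase to the SMD (solvation model based on density) continuum model of acetonitrile at B3LYP-D3(BJ)/def2-SVP, in electronic energy, lowers the barrier, counted from the reactant at its lowest located minimum, by 1.2 kcal/mol. We turn to a solvent of another kind, where going from the gas phase to a conductor-like polarizable continuum model of toluene at B3LYP-D3(BJ)/def2-SVP, in electronic energy, moves the barrier, counted from the reactant at its lowest located minimum, by 0.4 kcal/mol, which counts as about the same. With its second model, going from the gas phase to the SMD (solvation model based on density) continuum model of toluene at B3LYP-D3(BJ)/def2-SVP, in electronic energy, moves the barrier, counted from the reactant at its lowest located minimum, by 0.9 kcal/mol, which counts as about the same.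

Where does the step lead? We begin with a reaction energy in electronic energy between the minima at the two ends of the path at B3LYP-D3(BJ)/def2-SVP in the gas phase that comes to 7.7 kcal/mol. We also have a reaction energy in electronic energy between the minima at the two ends of the path at ωB97M-V/def2-TZVP//B3LYP-D3(BJ)/def2-SVP in the gas phase that comes to 17.6 kcal/mol. The calculation adds a reaction energy in electronic energy between the separate, relaxed molecules of the two sides at ωB97M-V/def2-TZVP//B3LYP-D3(BJ)/def2-SVP in the gas phase that comes to 21.7 kcal/mol. The blind forecast of 6.0 kcal/mol for the reaction energy in electronic energy between the separate, relaxed molecules of the two sides at ωB97M-V/def2-TZVP//B3LYP-D3(BJ)/def2-SVP in the gas phase lies 15.7 kcal/mol under the calculated value.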